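Groups first, straight off the drawing. The sulfine `CC/[CH:7]=[S+:6]/[O-:3]` has an ethyl group and a hydrogen on C7, with S6 next door carrying the formal plus charge and O3 the formal minus. The alkyne `CC(=O)[C:2]#[CH:1]` has an acetyl group on C2 and a hydrogen on C1. Product: `CC[C@@H:7]1[S:6][O:3][C:2](C(C)=O)=[CH:1]1`. The step drawn here, read from left to right, is a 1,3-dipolar cycloaddition of a sulfine (a thiocarbonyl oxide) to an alkyne. This sulfine has two forms, and this step starts from the one with the larger group on carbon across from the oxygen; its barrier and reaction energy count from that form alone. Now the bonds. Two bonds form: C7-C1 joins the sulfine's carbon to the alkyne carbon that bears the hydrogen, and O3-C2 joins the sulfine's oxygen to the alkyne carbon that bears the acetyl group. C7-S6, double in the sulfine, drops to a single bond. C1-C2, triple in the alkyne, is a double bond in the product. The product is a five-membered ring, running C7, S6, O3, C2, C1, with no formal charges. C7 is a stereocentre there, holding the ethyl group, a hydrogen, S6 and C1, and it is drawn as one configuration. One level serves throughout, B3LYP-D3(BJ)/def2-SVP, and the energies are electronic; the zero of every barrier is the separated molecules; no structure was relaxed in a solvent model: each such model acts on the gas-phase geometries as they are. The barrier of this step is 5.9 kcal/mol in the gas phase, 7.6 kcal/mol in a conductor-like polarizable continuum model of acetonitrile; the shift with the change of medium is +1.7 kcal/mol. Across the 695 steps counted in this class, the shift of the barrier has +3.1 kcal/mol as its median and +1.5 kcal/mol to +4.2 kcal/mol as the span of eight in ten; this step belongs to those counted and lies within that span. When a further step of the class is taken up, the estimate of the barrier in the conductor-like model of acetonitrile is the value in the gas phase plus 3.1 kcal/mol, in most cases within 1.6 kcal/mol, the span's greatest distance from the median; the margin is on the shift alone, not on how true the continuum model is; with 1.6 kcal/mol of margin on 3.1 kcal/mol, eight cases of ten share the sign of the shift, while its size runs from +1.5 kcal/mol to +4.2 kcal/mol. Worked through for this step, 5.9 kcal/mol plus 3.1 kcal/mol equals 9.0 kcal/mol; computed in the conductor-like model of acetonitrile, the barrier is 7.6 kcal/mol, so that 1.4 kcal/mol lies between the two, inside the margin; had nothing been added, 1.7 kcal/mol would lie between the two.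

How often such an estimate holds was counted on some computed cases of the class; for further cases it may hold less often.

Oxidised sulfur needs a larger basis than def2-SVP. With the geometries unchanged, a better level, ωB97M-V/def2-TZVP, gives this step a gas-phase barrier of 17.2 kcal/mol.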